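In the two molecules as drawn, groups sit directly on the reacting atoms. In `CC(C)OC(=O)C=C=O` an isopropoxy group sits on a carbonyl carbon, and that carbon is joined through a carbon bearing one hydrogen to the ketene unit. In `COC(=O)C=O`, methyl glyoxylate, a methyl ester group sits directly on an aldehyde carbon. With labels on the reacting atoms, the reaction is `CC(C)O[C:6](=[O:1])[CH:10]=[C:7]=[O:8].COC(=O)[CH:5]=[O:2]>>COC(=O)[C@H:5]1[O:1][C:6](OC(C)C)=[CH:10][C:7](=[O:8])[O:2]1`. The step drawn here, read from left to right, is a [4+2] cycloaddition of an alpha-oxoketene with a carbonyl compound to a 1,3-dioxin-4-one. In the alpha-oxoketene, C6 bears the isopropoxy oxygen and a double bond to O1, and a single bond links it to C10. C10 bears one hydrogen and is doubly bonded to the ketene carbon C7, which is also doubly bonded to O8. In the aldehyde, C5 bears one hydrogen and the methyl ester group and is doubly bonded to O2. The chain O1, C6, C10, C7 is the four-atom component, and C5 and O2 are the two-atom component. Two bonds form: O1-C5 joins the carbonyl oxygen of the ester group to the aldehyde carbon, and C7-O2 joins the ketene carbon to the aldehyde oxygen. Within the four-atom component, O1-C6 drops to a single bond, C6-C10 rises to a double bond and C10-C7 drops to a single bond. In the two-atom component, C5-O2 drops to a single bond. The new ring holds six atoms: O1, C5, O2, C7, C10 and C6. In it C5, now a stereocentre, bears the hydrogen and the methyl ester group between two ring oxygens, C6 bears the isopropoxy group on the new double bond, and C7 bears O8 as the ring carbonyl oxygen. In the transition state, a carbonyl group is s-cis to the reacting double bond beside it. Both barriers are electronic energies in the gas phase, counted from the complex of the two partners, on geometries from B3LYP-D3(BJ)/def2-SVP. Counted from the separated molecules this step's barrier at B3LYP-D3(BJ)/def2-SVP is 0.2 kcal/mol: the two first bind to a complex 9.5 kcal/mol below them, and it is from that complex that the climb to the saddle point starts; so the barriers here count from it. The depth of the complex is no sharp number here: in a double-zeta basis close partners borrow each other's basis functions, and that lowers both the complex and the transition state by a few kcal/mol against the separated molecules. The barrier of this step: 9.7 kcal/mol at B3LYP-D3(BJ)/def2-SVP; 12.4 kcal/mol at ωB97M-V/def2-TZVP; the move, +2.7 kcal/mol. Its class, 248 steps computed alike, has a median of +3.2 kcal/mol for that change, with eight of ten from +2.1 kcal/mol to +3.8 kcal/mol: this step lies inside that span. What to allow for on a next step of this class computed alike: 1.1 kcal/mol around the barrier at B3LYP-D3(BJ)/def2-SVP with the class's median added, as in eight of ten or more of these steps. For this step the sum is 12.9 kcal/mol and the barrier at ωB97M-V/def2-TZVP 12.4 kcal/mol: 0.5 kcal/mol apart, within the allowance; without the median added the miss is 2.7 kcal/mol; this step is one of the 248 steps counted.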